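`Cc1c(C(=O)NCCC2CCN(C3CCN(C)CC3)CC2)n[nH:4][c:2]1[NH:7][C:3](=[O:5])[c:6]1c(Cl)ccc[cH:1]1`

On the carbonyl side of the moving bond stand O5 and a benzene ring joined through C6, with a chlorine on one ring carbon beside C6 and C1 with its hydrogen on the other. On the nitrogen side stand H7 and a pyrazole ring joined through C2. The ring nitrogen next to C2 carries H4, and the ring carbon on the other side of C2 carries a methyl group. Beyond that methyl group, a second amide leads through a chain to linked piperidine rings, the outer one methylated on nitrogen. The molecule is drawn here: `Cc1c(C(=O)NCCC2CCN(C3CCN(C)CC3)CC2)n[nH:4][c:2]1[NH:7][C:3](=[O:5])[c:6]1c(Cl)ccc[cH:1]1`

The moving part is C3-N7, and the turn carries one end of it past the other. The step is a turn around the carbon-nitrogen bond of an N-aryl amide. Before the turn C2 stands on the side of O5, and after the turn H7 does. Coordinates and energies were produced by OrbMol v2, a neural network potential.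

A forecaster was given a note on the starting form, the drawing and the kind of step, and no number. It took the start for the usual trans secondary amide and judged it especially favoured, since H4 could reach back to O5 and add a gas-phase hydrogen bond to the normal preference. In the end form it saw that contact lost and the ring systems crowding each other, with the chlorophenyl ring, already twisted out of the carbonyl plane by its ortho chlorine, pressed against the pyrazole and its methyl group, and it therefore put the end clearly uphill. It traced the barrier mainly to breaking the donation of the nitrogen lone pair into the carbonyl. It reasoned that this resonance was a little weakened, as the heteroaryl ring competes for the lone pair and the carbonyl sits on an electron-poor aryl group (this second reason is mistaken, since electron withdrawal from the carbonyl strengthens the nitrogen's donation), and that losing the hydrogen bond on the way up added to the cost for a simple anilide. At the saddle it pictured a pyramidalized nitrogen and a C3-N7 bond stretched by the loss of its double-bond character.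

Numbers mean gas-phase electronic energy, measured from the first minimum. The calculation finds a 21.4 kcal/mol barrier. The path was traced from a single initial conformer. The second minimum sits 2.1 kcal/mol above the first, and the profile holds a return barrier of 19.3 kcal/mol. On the barrier the forecaster said 19.0 kcal/mol, which is 2.4 kcal/mol too low. The guess of 6.0 kcal/mol for end minus start turned out 3.9 kcal/mol too high. OrbMol v2 approximates ωB97M-V with def2-TZVPD.

What does the bond itself do on the way up? Before the turn C3-N7 is 1.36 Å, at the transition state 1.47 Å, after the turn 1.38 Å. The guess for the axis at the transition state, 1.44 Å, proved 0.03 Å too short. How does the nitrogen sit at the top? The total of the bond angles around N7 goes from 360° before the turn to about 330° at the saddle and to 360° after the turn. C3-O5 moves from 1.22 Å before the turn to 1.20 Å at the saddle and to 1.21 Å after the turn. Before the turn the torsion angle O5-C3-N7-H7 is about 180°, at the transition state 66°, after the turn about -5°, and the dihedral angle O5-C3-N7-C2 reads -55° at the transition state, against about 5° before the turn and about 180° after the turn. At the saddle point C2 and H7 straddle the carbonyl plane and lean toward O5. What becomes of the contact between the pyrazole ring and the carbonyl oxygen? At the saddle point the contact H4···O5 is 4.1 Å; it is 2.1 Å before the turn and 4.2 Å after the turn. Which other bonds take part? C2-N7 turns as well on the way, and C3-C6 turns as well on the way. The tilt about C3-C6, counted from flat, reads about 10° at the transition state, against about 35° before the turn and about 75° after the turn. Only one of the two ways over the top was computed.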